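Class, start with what the forecaster could see: the drawn structures and the bonds that change. What it could not see was any number of the calculation. Take the step as drawn: `C(=O)(N[c:4]1n[cH:5][cH:2][cH:8][c:9]1[O:12][C:3]([CH:10]=[CH2:11])(C)C)Nc1ccccc1>>O=C(Nc1ccccc1)N[C:4]1[C:9](=[O:12])[C@H:8]([CH2:11][CH:10]=[C:3](C)C)[CH:2]=[CH:5]N=1`. As drawn, the step is a Claisen shift of an allyl aryl ether.

Read the drawing with me. In the reactant, O12 joins the pyridine carbon C9 to C3. C3 carries two methyl groups and the vinyl group made of C10 and C11. C9 has the ring neighbours C8 and C4, and C4 bears the urea chain. Between the two drawings C11-C8 forms and C3-O12 breaks. O12-C9 and C10-C3 each rise to a double bond, and C11-C10 falls to a single bond. In the product, C8 carries C11 and sits next to the carbonyl carbon C9.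

Now put yourself in the forecaster's place. How high should the barrier be? The forecaster reasoned that two effects would pull in opposite directions. Dearomatising the pyridine ring should keep the barrier up. The carbon-oxygen bond at the tertiary C3 should be weak, though. The forecaster thought the two methyl groups would stabilise positive charge at C3. It reasoned that the electron-poor ring would make the aryloxy part a better leaving group. The forecaster concluded that the barrier should lie below that of a plain allyl aryl ether.

And what should the transition state look like? The forecaster expected bond breaking to run ahead of bond making. It reasoned that C3-O12 should be stretched well beyond a normal single bond. It expected C11-C8 to be long as well, because C8 would have to give up aromatic character.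

Now you can open the calculation. OrbMol v2 (a neural network potential) produced both energies and geometries. Counting starts at the minimum on the reactant side, with gas-phase electronic energy.

How high is the climb? The calculation arrives at a barrier of 31.1 kcal/mol. The blind forecast of 30.5 kcal/mol for the barrier lay 0.6 kcal/mol too low. Beside it stands an 8.3 kcal/mol reaction energy from start to end of the path. The path started from a single starting conformer.

What about the geometry? Alongside the lengths come bond orders, and Wiberg bond orders were computed with GFN2-xTB. Begin with the bond that breaks: you have C3-O12 at 1.47 Å at the reactant end, and C3-O12 at 2.21 Å in the transition structure. The guess of 2.35 Å for C3-O12 came out 0.14 Å too long.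

Stay with that one picture of the saddle point and read its bond orders. Here you find a bond order of 0.22 for C3-O12, beside a bond order of 0.31 for C11-C8. What do the other bonds of the reacting atoms show? You can read a bond order of 1.46 for O12-C9, a bond order of 1.42 for C10-C3 and a bond order of 1.49 for C11-C10. And the pyridine ring? It has a bond order of 1.22 for C9-C8 and a bond order of 1.27 for C8-C2. The same ring also has a bond order of 1.09 for C9-C4 and a bond order of 1.58 for C2-C5.

One length remains, the one for the bond that forms: you have C11-C8 of length 1.57 Å at the product end, and C11-C8 at 2.21 Å at the saddle point. The forecast of 2.50 Å for C11-C8 lay 0.29 Å too long. The potential was fitted to ωB97M-V with def2-TZVPD. The energy of the saddle point was lowered by three tenths of a kcal/mol, to agree with DFT on similar steps.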